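Let us begin with what the forecaster could see, and what it could not. It had the two structures, the bonds that change, the level, the medium and the question. It had no energy, no length and no charge from the calculation. You are in the same seat now, with the same drawing in front of you: `C/[N:6]=[CH:7]\O.C=[CH:2][N:3](C)C>>C=[CH:2][N:6](C)[CH:7](O)[N:3](C)C`. Partner A is `C/[N:6]=[CH:7]\O`, which bears N6 and C7, and partner B is `C=[CH:2][N:3](C)C`, which bears C2 and N3.

Read the structures. In partner B, N3 carries two methyl groups and sits on C2, and C2 is double-bonded to a terminal carbon. In partner A, N6 carries a methyl group and is double-bonded to C7, and C7 carries a hydroxyl group. What has to happen? N3-C2 breaks, N3-C7 forms, C2-N6 forms, and C7-N6 drops to a single bond. The reacting atoms N3, C2, N6 and C7 form a ring of four atoms at the transition state. The dimethylamino group moves from C2 over to C7, and N6 takes its place on C2.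

How would someone reason from there? The forecaster pictured one motion in which two sigma bonds would be traded across a pi bond. It reasoned that such a four-center trade would be orbitally disfavored if concerted. The forecaster thought that C7 would be a genuine electrophile for N3 to attach to, so some polar help should be available. N6 would have to push a bond onto C2 as the nitrogen on C2 departed, and the forecaster judged that arrangement to be poor. The forecaster concluded that the barrier should lie in the range of concerted four-center exchanges between heteroatoms, and that its value would stand somewhat above the usual figure for them.

What about the two bonds at C2? The forecaster expected N3-C2 to be stretched beyond a normal single bond and still clearly interacting. C2-N6 should be of similar length, since making and breaking in a cyclic exchange should run in step. Where on the path should the transition state stand? The forecaster reasoned that the change would be roughly thermoneutral in bond count, on the mistaken premise that the same types of carbon-nitrogen bond would be consumed and formed; in fact a sigma bond and a pi bond give way to two sigma bonds. The forecaster concluded that the transition state should be central.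

Now to the calculation. How high is the climb? Barriers are counted from the separated molecules; unless something else is named they are given in electronic energy, in the gas phase, at M06-2X/def2-TZVP//B3LYP-D3(BJ)/def2-SVP. One figure comes as a barrier in electronic energy above the separated molecules at B3LYP-D3(BJ)/def2-SVP in the gas phase that comes to 51.5 kcal/mol. On the convention just stated, the calculation gives a barrier in electronic energy above the separated molecules at M06-2X/def2-TZVP//B3LYP-D3(BJ)/def2-SVP in the gas phase that comes to 50.3 kcal/mol. The blind forecast of 42.0 kcal/mol for the barrier in electronic energy above the separated molecules at M06-2X/def2-TZVP//B3LYP-D3(BJ)/def2-SVP in the gas phase came out 8.3 kcal/mol too low.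

What does it cost to put each partner into shape? It takes 40.2 kcal/mol of electronic energy to distort partner A into its transition-state shape at B3LYP-D3(BJ)/def2-SVP in the gas phase. Next comes 26.9 kcal/mol of electronic energy to distort partner B into its transition-state shape at B3LYP-D3(BJ)/def2-SVP in the gas phase. The contact itself brings an electronic interaction energy of -15.7 kcal/mol between the two distorted partners at the transition state at B3LYP-D3(BJ)/def2-SVP in the gas phase.

How do the changing bonds look? Start with the one that breaks. The calculation has N3-C2 at 1.37 Å at the reactant end of the path, and then N3-C2 at 1.57 Å at the transition state. The forecast of 1.95 Å for N3-C2 came out 0.38 Å too long. For the forming bond from N6 to C2, the optimised structures give C2-N6 at 1.39 Å at the product end of the path and C2-N6 at 1.87 Å at the transition state. The forecast of 1.95 Å for C2-N6 came out 0.08 Å too long, which counts as a hit. That leaves the bond from N3 to C7, which ends as N3-C7 at 1.45 Å at the product end of the path and stands at N3-C7 at 1.58 Å at the transition state.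

So how far has each bond come, and what has moved between the partners? Charges are IAO charges and bond orders are Wiberg bond orders in the IAO basis, at B3LYP-D3(BJ)/def2-SVP. On charge, partner A has taken up 0.18 e of charge at the transition state, and partner B has given up 0.18 e of charge at the transition state. In the bonds the calculation finds N3-C7 with a bond order of 0.79 at the transition state, C2-N6 with a bond order of 0.49 and N3-C2 with a bond order of 0.81. The old double bond between C7 and N6 stands with C7-N6 with a bond order of 1.10. Turned into progress, N3-C7 has made 80% of its change in bond order, and C2-N6 has made 43% of its change in bond order. N3-C2 has made 34% of its change in bond order. N3-C7 is further along than C2-N6 at the transition state, and at the transition state, N3-C7 is further along than N3-C2. The whole step shows a synchronicity of 0.74 at the transition state. The path has a single stage. On average the three forming and breaking bonds stand at 52% of their change in bond order at the transition state. The blind forecast that the transition state would be central holds: this is a central transition state.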